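What has to be known first? Only what the drawing offers, and that is a good deal. The reactant `CO[C@H:8]1[C:1](=O)[CH:9]=[C:6]1OC(C)(C)C` is a four-membered ring. C1 is a carbonyl carbon, bonded to C9 and to C8. C8 carries a methoxy group and one hydrogen. C9 carries one hydrogen and is joined by the double bond of the ring to C6, which bears a tert-butoxy group and closes the ring at C8.

Which bonds have to change? C1-C8 breaks and the ring opens. C1-C9 rises to a double bond, C6-C8 rises to a double bond, and C9-C6 drops to a single bond, leaving a ketene at C1. Written with labels, the two reactions are `CO[C@H:8]1[C:1](=O)[CH:9]=[C:6]1OC(C)(C)C>>CO/[CH:8]=[C:6](/OC(C)(C)C)[CH:9]=[C:1]=O` and `CO[C@H:8]1[C:1](=O)[CH:9]=[C:6]1OC(C)(C)C>>CO/[CH:8]=[C:6](\OC(C)(C)C)[CH:9]=[C:1]=O`.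

If both paths change the same bonds, what separates them? The geometry of the new C6-C8 double bond does. The E-alkene path ends at `CO/[CH:8]=[C:6](\[CH:9]=[C:1]=O)OC(C)(C)C` and the Z-alkene path at `CO/[CH:8]=[C:6](/[CH:9]=[C:1]=O)OC(C)(C)C`. In the E-alkene product the methoxy group on C8 stands trans to the tert-butoxy group on C6, and in the Z-alkene product it stands cis to it.

What could one expect from that alone? The forecaster reasoned that the E-alkene path would turn the methoxy group inward and that the Z-alkene path would turn it outward. The forecaster thought that an inward lone pair on oxygen would push into the filled region of the forming framework. Inward rotation should also bring the methoxy group past the growing ketene unit and, the forecaster mistakenly thought, past the hydrogen on C9, which in fact points away from the ring at the corner opposite C8. Outward rotation should meet nothing in its way. The forecaster judged that the tert-butoxy group on C6 would only trim that preference. It reasoned that the ketene end would soften the preference as well. The forecaster expected that the Z-alkene path would have the lower barrier, and it guessed a size for the gap between the two.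

Barriers are counted from the reactant at its lowest located minimum; unless something else is named they are given in electronic energy, in the gas phase, at ωB97M-V/def2-TZVP//B3LYP-D3(BJ)/def2-SVP. The blind forecast that the Z-alkene path would have the lower barrier holds: the barrier in electronic energy above the reactant at its lowest located minimum at ωB97M-V/def2-TZVP//B3LYP-D3(BJ)/def2-SVP in the gas phase on the E-alkene path, 36.3 kcal/mol, is higher than that on the Z-alkene path, 26.8 kcal/mol. Now the size of the separation. The blind forecast of 5.0 kcal/mol for the gap by which the Z-alkene path would lie below the other, both barriers taken in electronic energy above the reactant at its lowest located minimum at ωB97M-V/def2-TZVP//B3LYP-D3(BJ)/def2-SVP in the gas phase, came out 4.5 kcal/mol too small.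

What, then, stands between the two paths in the calculation? The barrier in electronic energy above the reactant at its lowest located minimum at ωB97M-V/def2-TZVP//B3LYP-D3(BJ)/def2-SVP in the gas phase of the E-alkene path lies 9.5 kcal/mol above that of the Z-alkene path. The Z-alkene path is favoured over the E-alkene path, of the paths computed.

How much of that gap hangs on the method? The barrier in electronic energy above the reactant at its lowest located minimum at B3LYP-D3(BJ)/def2-SVP in the gas phase on the E-alkene path, 34.5 kcal/mol, is higher than that on the Z-alkene path, 23.5 kcal/mol.

And what does each path end at? The reaction energy in electronic energy between the separate, relaxed molecules of the two sides at ωB97M-V/def2-TZVP//B3LYP-D3(BJ)/def2-SVP in the gas phase on the Z-alkene path, 7.8 kcal/mol, is higher than that on the E-alkene path, 6.2 kcal/mol.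

How far along its path does each saddle point stand? The bond orders are of Wiberg's kind, in the IAO basis and the charges are IAO charges, at B3LYP-D3(BJ)/def2-SVP. The transition state is late in both paths.

That leaves the question of what differs between the two transition states. The atoms to ask about are C1 and C8, the two ends of the breaking bond. At C8, the charge on C8 at the Z-alkene transition state, -0.04 e, is more positive than that at the E-alkene transition state, -0.07 e. At C1, the charge on C1 at the Z-alkene transition state, 0.36 e, is more negative than that at the E-alkene transition state, 0.41 e.

Does the charge on C1 at the transition state go along with the barrier here?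

In this pair the lower barrier in electronic energy above the reactant at its lowest located minimum at ωB97M-V/def2-TZVP//B3LYP-D3(BJ)/def2-SVP in the gas phase goes with the less positive charge on C1 at the transition state.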